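A: In `C[C:4](=[CH2:1])[CH2:2][O:8][S@@:9](=O)c1cccc(F)c1>>C[C:4]([CH2:1][S:9](=O)(c1cccc(F)c1)=[O:8])=[CH2:2]` the bond to make is C1-S9 and the bond to break is C2-O8.

B: Where do those atoms sit in the reactant?

A: C1 is the methylene end of the carbon-carbon double bond, and C2 is the methylene carbon that carries O8. O8 links C2 to S9, and S9 also bears a second oxygen and the fluorophenyl ring.

B: So the allyl unit is joined to sulfur through oxygen at one end, and the new contact lies at the other end. What becomes of the rest?

A: C1-C4 drops to a single bond and C4-C2 rises to a double bond. O8 stays on S9, and O8-S9 rises to a double bond. The methyl group stays on C4, and the fluorophenyl ring stays on S9.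

A: The step drawn here, read from left to right, is a [2,3] rearrangement of an allyl sulfinate to an allyl sulfone.

B: What structure connects the two ends?

A: At the saddle point, C1, C4, C2, O8 and S9 form a ring of five atoms. That saddle point and the minima on both sides were optimised at B3LYP-D3(BJ)/def2-SVP. The other two levels are single points on those geometries.

B: So the open questions are these. What does going to each of the other levels do to the barrier, and how high is that barrier at each level? What happens to the reaction energy?

A: One convention comes before any number: what follows is electronic energy at B3LYP-D3(BJ)/def2-SVP in the gas phase, with each barrier counted from the reactant at its lowest located minimum, wherever nothing else is named.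

B: Take the shifts, beginning with PBE0-D3(BJ)/def2-SVP.

A: For this saddle point, from B3LYP-D3(BJ)/def2-SVP to PBE0-D3(BJ)/def2-SVP//B3LYP-D3(BJ)/def2-SVP the barrier, counted from the reactant at its lowest located minimum, rises by 1.8 kcal/mol; both barriers are in electronic energy in the gas phase.

B: And going to ωB97X-D/def2-TZVP?

A: For the same saddle point, from B3LYP-D3(BJ)/def2-SVP to ωB97X-D/def2-TZVP//B3LYP-D3(BJ)/def2-SVP the barrier, counted from the reactant at its lowest located minimum, moves by 0.7 kcal/mol: the two values count as about the same; both barriers are in electronic energy in the gas phase.

B: Those are differences. What are the barriers themselves?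

A: Level by level, the barrier in electronic energy above the reactant at its lowest located minimum in the gas phase, always with the saddle point and the minima on both sides as optimised at B3LYP-D3(BJ)/def2-SVP, comes to 36.6 kcal/mol at B3LYP-D3(BJ)/def2-SVP, 38.4 kcal/mol at PBE0-D3(BJ)/def2-SVP and 37.3 kcal/mol at ωB97X-D/def2-TZVP.

B: Now the far end of the path, the allyl sulfone against the allyl sulfinate. What does the geometry's own level give?

A: The calculation has a reaction energy of 2.2 kcal/mol in electronic energy between the reactant and the product, each at its lowest located minimum at B3LYP-D3(BJ)/def2-SVP in the gas phase.

B: And the two single points, in the same order?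

A: The first brings a reaction energy of -1.5 kcal/mol in electronic energy between the reactant and the product, each at its lowest located minimum at PBE0-D3(BJ)/def2-SVP//B3LYP-D3(BJ)/def2-SVP in the gas phase. The second brings a reaction energy of -13.2 kcal/mol in electronic energy between the reactant and the product, each at its lowest located minimum at ωB97X-D/def2-TZVP//B3LYP-D3(BJ)/def2-SVP in the gas phase.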